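Question: for the step `CC(=O)/[CH:8]=[CH:9]/[CH:5]=[CH2:7].c1coc(C[CH:6]=[O:3])c1>>CC(=O)[C@H:8]1[CH:9]=[CH:5][CH2:7][O:3][C@@H:6]1Cc1ccco1`, what barrier and what reaction energy does each available level of theory give?

Answer: Two bonds have to be made, C8-C6 and C7-O3. No atom leaves either molecule. As drawn, C8-C9 drops to a single bond, C5-C7 drops to a single bond, C6-O3 drops to a single bond, and C9-C5 rises to a double bond. As drawn, from left to right, this step is a hetero-Diels-Alder reaction of a diene with a heterodienophile.

The carbons C8, C9, C5 and C7 form the open chain of `[CH2:7]=[CH:5]/[CH:9]=[CH:8]/C(C)=O`, with the carbonyl group of a methyl ketone on C8 and a methylene end at C7. In `[O:3]=[CH:6]Cc1ccco1`, C6 and O3 belong to the aldehyde group, and a methylene group ties C6 to the furan ring. None of the bonds named lies in that furan ring. The two new bonds close a six-membered ring in `CC(=O)[C@H:8]1[CH:9]=[CH:5][CH2:7][O:3][C@@H:6]1Cc1ccco1`, made up of C8, C9, C5, C7, O3 and C6, and the ketone group and the furan-bearing methylene group stand on neighbouring ring atoms.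

The saddle point and the minima on both sides were optimised at B3LYP-D3(BJ)/def2-SVP in gas phase. At the saddle point the reacting atoms form a ring of six atoms, and the transition state is exo, with the carbonyl group of the ketone s-cis to the reacting C8-C9 double bond. Every other level below is a single point on those optimised structures.

Two questions are open. How high does the saddle point stand above the separated molecules at each level? And how far does each single point lie from the number of the optimisation level?

Unless the sentence names something else, read every energy as electronic energy at B3LYP-D3(BJ)/def2-SVP in the gas phase and every barrier as measured from the separated molecules. For the saddle point, the calculation gives an 18.1 kcal/mol barrier at B3LYP-D3(BJ)/def2-SVP in the gas phase, in electronic energy, above the separated molecules. For the whole step, it has a reaction energy of -23.9 kcal/mol at B3LYP-D3(BJ)/def2-SVP in the gas phase, in electronic energy, between the separate, relaxed molecules of the two sides.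

The next single point keeps the basis set and leaves out the dispersion term. Here the saddle point stands at a 29.7 kcal/mol barrier at B3LYP/def2-SVP//B3LYP-D3(BJ)/def2-SVP in the gas phase, in electronic energy, above the separated molecules. At B3LYP-D3(BJ)/def2-SVP, in electronic energy, the D3(BJ) dispersion term lowers the barrier, counted from the separated molecules, by 11.6 kcal/mol. The whole step here comes with a reaction energy of -14.4 kcal/mol at B3LYP/def2-SVP//B3LYP-D3(BJ)/def2-SVP in the gas phase, in electronic energy, between the separate, relaxed molecules of the two sides.

Then the basis set is changed, with the dispersion term still left out. This single point has a 28.8 kcal/mol barrier at B3LYP/6-31G(d)//B3LYP-D3(BJ)/def2-SVP in the gas phase, in electronic energy, above the separated molecules. Going from B3LYP-D3(BJ)/def2-SVP to B3LYP/6-31G(d)//B3LYP-D3(BJ)/def2-SVP, in electronic energy in the gas phase, raises the barrier, counted from the separated molecules, by 10.7 kcal/mol. For the whole step, there is a reaction energy of -14.0 kcal/mol at B3LYP/6-31G(d)//B3LYP-D3(BJ)/def2-SVP in the gas phase, in electronic energy, between the separate, relaxed molecules of the two sides.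

The remaining single point changes functional and basis set at once. Its saddle point lies at a 21.6 kcal/mol barrier at M06-2X/6-311+G(d,p)//B3LYP-D3(BJ)/def2-SVP in the gas phase, in electronic energy, above the separated molecules. Its companion for the whole step is a reaction energy of -27.3 kcal/mol at M06-2X/6-311+G(d,p)//B3LYP-D3(BJ)/def2-SVP in the gas phase, in electronic energy, between the separate, relaxed molecules of the two sides. Going from B3LYP-D3(BJ)/def2-SVP to M06-2X/6-311+G(d,p)//B3LYP-D3(BJ)/def2-SVP, in electronic energy in the gas phase, raises the barrier, counted from the separated molecules, by 3.5 kcal/mol.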